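What has to change in `c1ccc([C:9]([S:5][CH2:2][CH:3]=[CH2:6])=[CH2:8])nc1` to reach `c1ccc([C:9](=[S:5])[CH2:8][CH2:6][CH:3]=[CH2:2])nc1`? One bond, C8-C6, forms. One bond, S5-C2, breaks. Around them the drawn structures show four changes of bond order. C9-S5 rises to a double bond, and C2-C3 rises to a double bond. C8-C9 drops to a single bond, and C3-C6 drops to a single bond. The pyridine ring on C9 is drawn alike on both sides. At the saddle point the reacting atoms form a ring of six atoms, in a boat shape.

Before any number is trusted, what has to be known about it? It has to be known where the structures came from. The saddle point and the minima on both sides were optimised at B3LYP-D3(BJ)/def2-SVP in the gas phase, and every other level here is a single point on those structures. It also has to be known what is being counted: energies are given in electronic energy at B3LYP-D3(BJ)/def2-SVP in the gas phase, unless something else is named, and a barrier is counted from the reactant at its lowest located minimum.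

How far does the barrier of this step depend on the level that is named with it? Take the levels one after another, beginning with the one that is nearest in name to the geometry's own. For that step, in electronic energy in the gas phase, the change from B3LYP-D3(BJ)/def2-SVP to B3LYP/6-31G(d)//B3LYP-D3(BJ)/def2-SVP moves the barrier, counted from the reactant at its lowest located minimum, by 0.6 kcal/mol, which counts as about the same. What does going to the remaining level do? Here, in electronic energy in the gas phase, the change from B3LYP-D3(BJ)/def2-SVP to M06-2X/6-31G(d)//B3LYP-D3(BJ)/def2-SVP raises the barrier, counted from the reactant at its lowest located minimum, by 4.5 kcal/mol.

With the shifts known, how high is the barrier itself at each level? In the same order, keeping the structures of the saddle point and of the minima on both sides as B3LYP-D3(BJ)/def2-SVP gave them, the barrier in electronic energy above the reactant at its lowest located minimum in the gas phase is 21.6 kcal/mol at B3LYP-D3(BJ)/def2-SVP, 22.2 kcal/mol at B3LYP/6-31G(d) and 26.0 kcal/mol at M06-2X/6-31G(d).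

What does the step release or cost between its two ends? At the geometry's own level the calculation finds a reaction energy of -7.1 kcal/mol in electronic energy between the separate, relaxed molecules of the two sides at B3LYP-D3(BJ)/def2-SVP in the gas phase. The next level has a reaction energy of -8.1 kcal/mol in electronic energy between the separate, relaxed molecules of the two sides at B3LYP/6-31G(d)//B3LYP-D3(BJ)/def2-SVP in the gas phase. For the remaining level the computed value is a reaction energy of -6.9 kcal/mol in electronic energy between the separate, relaxed molecules of the two sides at M06-2X/6-31G(d)//B3LYP-D3(BJ)/def2-SVP in the gas phase.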